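`C/[C:1](N)=[C:6](/O)[CH:7]=O`

What do the two drawn structures share? Each reactant is a chain in which C1 is doubly bonded to C6, C6 bears a hydroxyl group and is bonded to C7, and C7 is the carbon of a formyl group that holds H7. The amino member is `C/[C:1](N)=[C:6](/O)[CH:7]=O`, the hydrogen member `C/[CH:1]=[C:6](/O)[CH:7]=O`. C1 also bears a methyl group in both.

Which bonds change? C7-H7 breaks and C1-H7 forms. C6-C1 drops to a single bond, and C6-C7 rises to a double bond. The products are `C[C@H](N)C(O)=C=O` and `CCC(O)=C=O`. At the saddle point the reacting atoms form a ring of four atoms.

Where does the one change sit? It sits on C1 itself, the atom that takes up H7: an amino group in one member, a hydrogen in the other.

What would one expect from the structures alone? The forecaster reasoned that the nitrogen lone pair of the amino reactant pushes through the double bond into the carbonyl group and stabilises that reactant. It expected this conjugation to be largely switched off at the transition state, where C1 would be pyramidalising. It also thought that negative charge on the carbon framework would be unfavourable next to the nitrogen. In the product the amino group should offer nothing in return, the forecaster argued. The forecaster concluded that the hydrogen member would have the lower barrier, and that the gap would reflect the lost conjugation.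

A word on conventions: energies are given in electronic energy at B3LYP-D3/TZVP in the gas phase, unless something else is named, and a barrier is counted from the reactant as the data set optimised it on its own. The energies are the RGD1 data set's own, at B3LYP-D3/TZVP; the set assigned each saddle point to its reaction with a trained classifier and reports no path followed from any of them at a DFT level; bond orders and charges are ours, at B3LYP-D3(BJ)/def2-SVP on the data set's geometries.

On which member it is: the blind forecast that the hydrogen member would have the lower barrier does not hold: the barrier in electronic energy at B3LYP-D3/TZVP in the gas phase (above the reactant as the data set optimised it on its own) for the amino member, 68.1 kcal/mol, is lower than that for the hydrogen member, 74.4 kcal/mol. For the size of the difference, the blind forecast of 3.0 kcal/mol for the gap by which the hydrogen member would lie below the other, both barriers taken in electronic energy at B3LYP-D3/TZVP in the gas phase (above the reactant as the data set optimised it on its own), came out 9.3 kcal/mol too large. Put from one member to the other, the barrier in electronic energy at B3LYP-D3/TZVP in the gas phase (above the reactant as the data set optimised it on its own) of the amino member lies 6.3 kcal/mol below that of the hydrogen member.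

How long are the two bonds to H7 at each saddle point? In the calculation, C1-H7 at the transition state of the amino member, 1.54 Å, is longer than C7-H7, 1.42 Å. Likewise, C7-H7 at the transition state of the hydrogen member, 1.40 Å, is shorter than C1-H7, 1.51 Å. Side by side, the two members are about the same in the C1-H7 distance and the C7-H7 distance, all at the transition state, and the transition state is central in both members.

What does the product side look like in energy? The computed values say that the reaction energy in electronic energy at B3LYP-D3/TZVP in the gas phase (between the molecules of the two sides, each as the data set optimised it on its own) for the hydrogen member, 16.6 kcal/mol, is lower than that for the amino member, 29.1 kcal/mol.

What charges sit on the reacting atoms? For these, the bond orders are of Wiberg's kind, in the IAO basis and the charges are IAO charges, at B3LYP-D3(BJ)/def2-SVP on the data set's geometries. The substituted atom comes up next: the charge on C1 at the transition state of the hydrogen member, -0.10 e, is more negative than that at the transition state of the amino member, 0.17 e. At the carbon of the formyl group, the charge on C7 at the transition state of the hydrogen member, 0.21 e, is more negative than that at the transition state of the amino member, 0.24 e. On the hydrogen between them, the charge on H7 at the transition state of the amino member, 0.02 e, is more negative than that at the transition state of the hydrogen member, 0.08 e.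

Does the charge on H7 go along with the barrier here?

In this pair the lower barrier in electronic energy at B3LYP-D3/TZVP in the gas phase goes with the less positive charge on H7 at the transition state.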